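`N#Cc1cccc([C:6]2=[C:1](C(F)(F)F)[CH2:5][S:9](=O)(=O)[CH2:7]2)c1`

The reactant is a five-membered cyclic sulfone in which S9 carries two oxygen atoms and is flanked by two methylene carbons, C5 and C7. The remaining two ring atoms, C1 and C6, are joined by the ring's carbon-carbon double bond. C1 bears a trifluoromethyl group, and C6 bears an aryl ring with a cyano group meta to the point of attachment. C5 is attached to the carbon with the trifluoromethyl group and C7 to the carbon with the aryl ring, so the two methylene carbons differ as drawn. With these labels the reaction is `N#Cc1cccc([C:6]2=[C:1](C(F)(F)F)[CH2:5][S:9](=O)(=O)[CH2:7]2)c1>>N#Cc1cccc([C:6]([C:1](C(F)(F)F)=[CH2:5])=[CH2:7])c1.O=[S:9]=O`. Reading across the arrow, S9 leaves the ring with its two oxygen atoms as `O=[S:9]=O`. It has two bonds to carbon in the reactant and none in the product: C5-S9 breaks and C7-S9 breaks in the same step. Two bonds break, and no unconnected pair of atoms becomes bonded. The four carbon atoms left behind form an unbranched chain running C5, C1, C6, C7, the skeleton of the diene `[CH2:7]=[C:6]([C:1](=[CH2:5])C(F)(F)F)c1cccc(C#N)c1`. The remaining changes are changes of order among bonds already present: C5-C1 rises to a double bond, C6-C7 rises to a double bond, and C1-C6 drops to a single bond. C5 and C7 end up as the two methylene ends of the diene, while the trifluoromethyl group stays on C1 and the aryl ring stays on C6. How high is the saddle point that carries the ring into these two fragments?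

Energies are electronic, at B3LYP-D3(BJ)/def2-SVP; the barrier is counted from the minimum at the reactant end of the path; each number in a solvent rests on single points at the gas-phase geometries and is set against the gas phase; 0.5 kcal/mol or less counts as about the same. For this loss of the sulfur unit the calculation finds a barrier of 19.4 kcal/mol in the gas phase. The saddle point links the ring sulfone at one end of the path to the open diene and the free sulfur unit at the other. The conductor-like model raises the barrier by 2.2 kcal/mol in acetonitrile and raises it by 1.3 kcal/mol in toluene. The cyano group on the aryl ring takes part in no bond change of this step. SMD raises the barrier by 2.6 kcal/mol in acetonitrile and raises it by 1.5 kcal/mol in toluene. Which of the two continuum models is used, the conductor-like one or SMD, moves the barrier by no more than 0.5 kcal/mol for either solvent. The charges are IAO charges. The labelled atoms are the ring atoms C1, C5, C6, C7 and S9 as drawn; at them C5-S9 breaks, C7-S9 breaks, C5-C1 rises to a double bond, C6-C7 rises to a double bond and C1-C6 drops to a single bond. The labelled atoms bear 0.65 e less charge, whatever its sign, at the transition state than at the reactant end of the path. Take 100 steps computed alike whose labelled atoms bear over 0.10 e less charge, signs aside, at the transition state: acetonitrile in the conductor-like model lowers the barrier in 31 of them, leaves it about the same in 36 and raises it in 33; this step is among the 33 with the higher barrier; in SMD acetonitrile raises this step's barrier. This step's gas-phase barrier is better taken from ωB97M-V/def2-TZVP, which on the same geometries gives 33.6 kcal/mol.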